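Which bonds have to be made and broken to turn the left side of `COC(=O)c1ccc([S@:8](=O)[O:3][CH2:9][C:7]#[C:2]C)cc1>>COC(=O)c1ccc([S:8](=O)([C:2](C)=[C:7]=[CH2:9])=[O:3])cc1` into its right side, and what stands at the reacting atoms?

As drawn, from left to right, this step is a [2,3] rearrangement of a propargyl sulfinate to an allenyl sulfone.

C2-S8 has to be made and C9-O3 has to be broken. The new bond joins the sulfur atom to the alkyne carbon that bears the methyl group, and the bond that is lost joins O3 to the methylene carbon C9.

On the left stands a sulfinate ester. S8 bears a benzene ring, one doubly bonded oxygen atom and O3, and it is drawn as a stereocentre. The benzene ring has S8 and a methyl ester group in para positions. O3 links S8 to C9, and C9 is bonded to C7, which is joined by a triple bond to C2. C2 bears a methyl group.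

On the right stands a sulfone, and S8 carries no stereo mark in the drawing. S8 bears the benzene ring, the unlabelled oxygen atom, O3 and C2, and O3-S8 rises to a double bond. The three carbons C2, C7 and C9 now form an allene. C2 bears the methyl group and S8, C9 is a terminal methylene carbon, and C7-C9 rises to a double bond. C2-C7, a triple bond on the left, is drawn as a double bond on the right.

At the transition state the reacting atoms form a ring of five atoms: S8, O3, C9, C7 and C2.

Each reaction energy is taken between the reactant and the product, each at its lowest located minimum; electronic energies in the gas phase are used throughout; the two levels differ in how the energy is computed, not in the structures: the geometries are those of B3LYP-D3(BJ)/def2-SVP.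

The reaction energy of this step is -0.4 kcal/mol at B3LYP-D3(BJ)/def2-SVP, -12.2 kcal/mol at ωB97M-V/def2-TZVP, a shift of -11.8 kcal/mol.

Among the 85 steps counted for this class, the shift has a median of -12.5 kcal/mol, eight of ten from -13.7 kcal/mol to -11.4 kcal/mol; not among those counted, this step lies inside that span.

With a further step of this class in hand, the class's rule gives that step's reaction energy at ωB97M-V/def2-TZVP as the one at B3LYP-D3(BJ)/def2-SVP less 12.5 kcal/mol; 1.2 kcal/mol is the margin, as far as that span reaches from the median; the margin tells how well the one level can stand in for the other in this class, not how accurate either is.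

On this step: -0.4 kcal/mol less 12.5 kcal/mol gives -12.9 kcal/mol; the value computed at ωB97M-V/def2-TZVP is -12.2 kcal/mol, 0.7 kcal/mol away, inside the margin; if the 12.5 kcal/mol is left out, the gap comes to 11.8 kcal/mol.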